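Here is the step as drawn: `Br[c:9]1o[cH:3][cH:1][cH:6]1.Clc1ccccc1[CH:7]=[O:4]>>Clc1ccccc1[C@@H:7]1[C@H:3]2O[C@:9](Br)([CH:6]=[CH:1]2)[O:4]1`. On the furan, bromine sits on C9, right next to the ring oxygen, and C3, on the other side of that oxygen, carries a hydrogen. On the aldehyde, C7 carries the carbonyl oxygen O4, a hydrogen and a benzene ring with a chlorine on the carbon next to the point of attachment. As drawn, from left to right, this step is a hetero-Diels-Alder reaction of a diene with a heterodienophile.

C3 has to bond to C7 and C9 has to bond to O4, so two bonds form. C1-C6 rises to a double bond, C3-C1 and C6-C9 drop to single bonds, and C7-O4 drops to a single bond. In the product, C9 holds bromine and two oxygens. At the saddle point the reacting atoms form a ring of six atoms, and the shape is endo.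

The saddle point and the minima on both sides were optimised at B3LYP-D3(BJ)/def2-SVP, and every other level here is a single point on those geometries. Two plain questions matter to me as a synthetic chemist. How far does the barrier of this one saddle point differ from level to level? And on which side of zero does the product land at each level?

Some bookkeeping comes first: here the level is B3LYP-D3(BJ)/def2-SVP in the gas phase, energies are told in electronic energy and a barrier is measured from the separated molecules, save where something else is named.

Taking the names in turn, the calculation has it that from B3LYP-D3(BJ)/def2-SVP to B3LYP/6-31G(d)//B3LYP-D3(BJ)/def2-SVP the barrier, counted from the separated molecules, rises by 7.5 kcal/mol; both barriers are in electronic energy in the gas phase. Next in the row, from B3LYP-D3(BJ)/def2-SVP to M06-2X/6-31G(d)//B3LYP-D3(BJ)/def2-SVP the barrier, counted from the separated molecules, moves by 0.9 kcal/mol: the two values count as about the same; both barriers are in electronic energy in the gas phase. For the third name, from B3LYP-D3(BJ)/def2-SVP to ωB97M-V/def2-TZVP//B3LYP-D3(BJ)/def2-SVP the barrier, counted from the separated molecules, moves by 0.4 kcal/mol: the two values count as about the same; both barriers are in electronic energy in the gas phase. And for the fourth, from B3LYP-D3(BJ)/def2-SVP to ωB97X-D/def2-SVP//B3LYP-D3(BJ)/def2-SVP the barrier, counted from the separated molecules, rises by 1.3 kcal/mol; both barriers are in electronic energy in the gas phase.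

Those are the differences, so now for the heights I would write in my notebook. In the calculation, the barrier in electronic energy above the separated molecules in the gas phase, always with the saddle point and the minima on both sides as optimised at B3LYP-D3(BJ)/def2-SVP, comes to 21.6 kcal/mol at B3LYP-D3(BJ)/def2-SVP, 29.1 kcal/mol at B3LYP/6-31G(d), 20.7 kcal/mol at M06-2X/6-31G(d), 22.0 kcal/mol at ωB97M-V/def2-TZVP and 22.9 kcal/mol at ωB97X-D/def2-SVP.

Now the other end of the path, the product against the two starting molecules. The level of the geometry gives a reaction energy that comes to 5.5 kcal/mol between the separate, relaxed molecules of the two sides, in electronic energy at B3LYP-D3(BJ)/def2-SVP in the gas phase. Taking the names in the same turn, the calculation has a reaction energy that comes to 12.0 kcal/mol between the separate, relaxed molecules of the two sides, in electronic energy at B3LYP/6-31G(d)//B3LYP-D3(BJ)/def2-SVP in the gas phase. Next in the row stands a reaction energy that comes to -2.2 kcal/mol between the separate, relaxed molecules of the two sides, in electronic energy at M06-2X/6-31G(d)//B3LYP-D3(BJ)/def2-SVP in the gas phase. The third name brings a reaction energy that comes to -0.4 kcal/mol between the separate, relaxed molecules of the two sides, in electronic energy at ωB97M-V/def2-TZVP//B3LYP-D3(BJ)/def2-SVP in the gas phase. The fourth brings a reaction energy that comes to 1.4 kcal/mol between the separate, relaxed molecules of the two sides, in electronic energy at ωB97X-D/def2-SVP//B3LYP-D3(BJ)/def2-SVP in the gas phase.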